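Let us put the step on the board: `O=C(N1CC2(CN(C2)c2cc(F)cc(c2)F)[C@H](C1)CNc1ccc(cc1)F)C(F)(c1cc(c([c:1]c1)OC[CH:8]=[CH2:5])C(F)(F)F)F>>[C@@H]1(CN(CC12CN(C2)c1cc(cc(F)c1)F)C(C(F)(F)c1cc(c2OC[CH:8][CH2:5][c:1]2c1)C(F)(F)F)=O)CNc1ccc(cc1)F`. We begin with the neighbours of the reacting atoms. C1 is the aromatic ring carbon that carries the radical centre as drawn. On one side it has a ring carbon bearing hydrogen. On the other side it has the ring carbon that bears the ether oxygen, and the next ring carbon beyond that one carries the trifluoromethyl group. From the ether oxygen we walk through a methylene group to C8, which bears one hydrogen and is doubly bonded to C5, a terminal methylene carbon. The difluoromethylene group on the aromatic ring links it to the amide carbonyl, and the rest of the molecule hangs from that amide nitrogen.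

Now we compare the two sides of the arrow. One bond forms, C5-C1. C5-C8 drops to a single bond, and in the product the radical centre sits on C8. The step is a closure of a six-membered ring by an aryl radical at an allyl group.

How far apart are C5 and C1 at the saddle, and how much has C5-C8 stretched there? The transition state shows C5-C1 of length 2.32 Å at the saddle, with C5-C8 measuring 1.34 Å at the saddle point. For comparison we write down a C5-C8 distance of 1.32 Å at the reactant end. The closed ring has C5-C1 of length 1.51 Å at the product end of the path and a C5-C8 distance of 1.48 Å at the product end of the path.

How high is the climb, and where does the product lie? Both energies and geometries were produced by OrbMol v2, a neural network potential. As our convention, barriers count from the minimum on the reactant side, as gas-phase electronic energy. The calculation finds a barrier of 7.3 kcal/mol. For the whole step we write down a reaction energy of -39.3 kcal/mol from the first minimum to the last. The barrier belongs to a single starting conformer. The potential mimics ωB97M-V with def2-TZVPD.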